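At the reactant end of the path every bond is as drawn in the two reactants, and the whole step reads `C[C:7]#[N+:9][CH2-:4].C[C:2]#[C:5]CC#N>>C[C:7]1=[N:9][CH2:4][C:5](CC#N)=[C:2]1C`. As drawn, from left to right, this step is a 1,3-dipolar cycloaddition of a nitrile ylide to an alkyne. In the nitrile ylide, a methyl group stands on C7, C7 is triple-bonded to N9, and N9 is joined by a single bond to the methylene carbon C4. As drawn, N9 carries the formal positive charge and C4 the formal negative charge. In the alkyne, C2 and C5 share a triple bond; C2 bears a methyl group and C5 bears a cyanomethyl group. Two bonds form as drawn: C7-C2 and C4-C5. The two ends of the nitrile ylide each take one alkyne carbon, C7 the carbon with the methyl group and C4 the carbon with the cyanomethyl group. The product as drawn holds a five-membered ring with one nitrogen atom. Inside that ring, C2-C5 is drawn as a double bond, where the alkyne has a triple bond, and N9 carries a double bond to C7. C4-N9 is drawn as a single bond on both sides of the arrow, and the formal charges of the nitrile ylide are absent from the product as drawn. The two methyl groups and the cyano group keep their bonds as drawn, and no hydrogen changes its place.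

The level is B3LYP-D3(BJ)/def2-SVP in the gas phase, the energies are given in electronic energy and a barrier is counted from the complex of the two partners, unless something else is named. Charges are IAO charges and bond orders are Wiberg bond orders in the IAO basis. What separates C7 from C2, and C4 from C5, at an early point of the stretch? Once 25% of the stretch of the path in which the bonds change lies behind, the electronic energy at B3LYP-D3(BJ)/def2-SVP in the gas phase has come to 12.0 kcal/mol above the complex of the two partners; C7-C2 measures 2.50 Å (bond order 0.16), C4-C5 measures 2.58 Å (0.16).

Where does the transition state lie? The transition state lies at 28% of the stretch of the path in which the bonds change. How high does the path climb? The calculation gives a barrier of 12.1 kcal/mol above the complex of the two partners, in electronic energy at B3LYP-D3(BJ)/def2-SVP in the gas phase. Beside it stands a barrier of 13.3 kcal/mol above the complex of the two partners, in electronic energy at ωB97M-V/def2-TZVP//B3LYP-D3(BJ)/def2-SVP in the gas phase. How far have the bond changes come at the transition state? Judged by how far the bond changes have come at the transition state, 18% on average (under 40% early, over 60% late), the transition state is early; the per cent of the stretch says where it lies on the way, which is another measure. Along the path the bonds change in one stage.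

The next look goes to the same four atoms, C7, C2, C4 and C5. Once 96% of the stretch of the path in which the bonds change lies behind, the electronic energy at B3LYP-D3(BJ)/def2-SVP in the gas phase has come to 62.3 kcal/mol below the complex of the two partners; C7-C2 measures 1.68 Å (bond order 0.96), C4-C5 measures 1.59 Å (0.97). The path goes on beyond the point at 96% of that stretch: the energy there is still 24.5 kcal/mol above the minimum at the product end of the path. The calculation finds a reaction energy of -86.8 kcal/mol between the minima at the two ends of the path, in electronic energy at B3LYP-D3(BJ)/def2-SVP in the gas phase.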